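How far along its path does the saddle point of the step below lie, how does that position go with the reaction energy, and where does the step stand among others of its class?

In `CC(=O)[N-:1]/[N+:3](C)=[N:8]/C` a chain of three nitrogen atoms holds the reacting centres. The terminal nitrogen N1 bears an acetyl group and the formal negative charge, and the carbonyl carbon of that group sits directly next to it. The central nitrogen N3 bears a methyl group and the formal positive charge. The other terminal nitrogen, N8, bears a methyl group and is joined to N3 by a double bond, while N3-N1 is drawn as a single bond. In `C[Se][CH:9]=[CH2:2]` the double bond C2-C9 has two different ends. C9 bears one hydrogen and a methylselanyl group, with selenium directly on the carbon. C2 is a methylene end, with two hydrogens and no other group.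

The reaction as drawn is `CC(=O)[N-:1]/[N+:3](C)=[N:8]/C.C[Se][CH:9]=[CH2:2]>>C[Se][C@@H:9]1[N:1](C(C)=O)[N:3](C)[N:8](C)[CH2:2]1`. As drawn, from left to right, this step is a 1,3-dipolar cycloaddition of an azimine to an alkene.

The two ends of the nitrogen chain meet the two ends of the double bond. N8-C2 forms: this new bond joins the methyl-bearing terminal nitrogen to the methylene carbon. N1-C9 forms: this new bond joins the acetyl-bearing nitrogen to the carbon that holds selenium. N8-N3 drops to a single bond, and C2-C9 drops to a single bond. N3-N1 is drawn single on both sides of the arrow. The one product is `C[Se][C@H:9]1[CH2:2][N:8](C)[N:3](C)[N:1]1C(C)=O`. Every atom of the two reactants stays in it. Its ring runs through three adjacent nitrogen atoms and two adjacent carbon atoms, and the drawn structure carries no formal charge. The groups stay where they were: the acetyl group on N1, the methyl groups on N3 and N8, the methylselanyl group on C9. C9 now has four different neighbours, namely hydrogen, selenium, N1 and C2, and it is drawn with one configuration. C2 is a ring methylene between N8 and C9. At the saddle point the reacting atoms form a ring of five atoms, and the transition state is endo.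

At B3LYP-D3(BJ)/def2-SVP in the gas phase: electronic energies, counted from the complex of the two partners; a bond's progress is the share made of its change in Wiberg bond order between the path's two ends. 12.1 kcal/mol up to the saddle point, -34.8 kcal/mol from end to end of the path. The saddle point in numbers: N8-C2 2.09 Å (bond order 0.41) and N1-C9 2.22 Å (bond order 0.31). The 45 steps of its class, computed alike, have a median of 39% for how far the two forming bonds have come at the saddle point, and eight of ten lie between 35% and 41%; here it is 36% on the mean: this step lies at the lower edge of that span, within a point of its end. Cut in two at their median reaction energy, -26.9 kcal/mol, these steps part so: the more downhill half has its saddle points at a median of 38%, the other half at 40%: in this class the bonds have come less far at the saddle points of the more downhill steps; this step is of the more downhill half. Three classes, computed alike and ordered by their median reaction energies, each with that median and, behind it, the median of how far the bonds have come at its saddle points: a 1,3-dipolar cycloaddition of a nitrile ylide to an alkyne, 46 steps: -91.5 kcal/mol, 16%; this step's class, 45 steps: -26.9 kcal/mol, 39%; a [2+2] cycloreversion of a beta-lactone to a ketene and a carbonyl compound, 143 steps: +25.4 kcal/mol, 62%. In this step's class the bonds have come within 4 points of the class's median in eight of ten or more of the steps: so much to allow for on a next step of the class; less far the more downhill that next step is.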